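`C[C:1]([O:2][C@@H:9](CO)[CH:4]=[CH2:6])=[CH2:8]`

I start with the ring. Six atoms take part: C1, O2, C9, C4, C6 and C8. I write the reactant down as `C[C:1]([O:2][C@@H:9](CO)[CH:4]=[CH2:6])=[CH2:8]` and walk around it. C8 is the methylene end of the enol ether. It is double-bonded to C1. C1 carries a methyl group and O2. O2 is bonded to C9, the stereocentre, which also carries the hydroxymethyl group. C9 is bonded to C4, and C4 is double-bonded to the terminal C6. That leaves one gap in the loop, between C6 and C8.

Now the product, `C[C:1](=[O:2])[CH2:8][CH2:6]/[CH:4]=[CH:9]\CO`. The gap is closed: C8-C6 forms. On the opposite side of the loop, O2-C9 breaks. The other four bonds shift. C1-O2 rises to a double bond, and I get a methyl ketone. C9-C4 rises to a double bond, the new alkene next to the hydroxymethyl group. C8-C1 drops to a single bond. C4-C6 drops to a single bond. One bond made, one bond broken, four reordered, all in the same step. In the calculation the six reacting atoms close up into a boat at the saddle point.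

The step is clear. Now the question: how high is the barrier? And right behind it: from which zero, and at which level of theory? One saddle point can carry several correct numbers. I fix my convention before quoting anything: energies are given in electronic energy at ωB97M-V/def2-TZVP//B3LYP-D3(BJ)/def2-SVP in the gas phase, unless something else is named, and a barrier is counted from the reactant at its lowest located minimum.

With that fixed, the saddle point has a barrier in electronic energy above the reactant at its lowest located minimum at ωB97M-V/def2-TZVP//B3LYP-D3(BJ)/def2-SVP in the gas phase that comes to 34.4 kcal/mol.

Next, the starting point of the count. The path from the saddle point runs back into a minimum of its own at the reactant end. What does the climb come to from there? Counted that way, I get a barrier in electronic energy above the minimum at the reactant end of the path at ωB97M-V/def2-TZVP//B3LYP-D3(BJ)/def2-SVP in the gas phase that comes to 27.4 kcal/mol.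

Next, the level. I keep the geometries and change only the method. What does each one give? Side by side, on the geometries optimised at B3LYP-D3(BJ)/def2-SVP, the saddle point's and those of the minima on both sides, the barrier in electronic energy above the reactant at its lowest located minimum in the gas phase comes to 26.9 kcal/mol at B3LYP-D3(BJ)/def2-SVP, 26.3 kcal/mol at B3LYP-D3(BJ)/def2-TZVP, 33.7 kcal/mol at ωB97X-D/def2-TZVP and 34.4 kcal/mol at ωB97M-V/def2-TZVP.

How do these stand against the geometry's own level? For the change of basis set alone, set against B3LYP-D3(BJ)/def2-SVP, B3LYP-D3(BJ)/def2-TZVP//B3LYP-D3(BJ)/def2-SVP moves the barrier, counted from the reactant at its lowest located minimum, by 0.6 kcal/mol, which counts as about the same, both in electronic energy in the gas phase. For a change of functional, set against B3LYP-D3(BJ)/def2-SVP, ωB97X-D/def2-TZVP//B3LYP-D3(BJ)/def2-SVP raises the barrier, counted from the reactant at its lowest located minimum, by 6.8 kcal/mol, both in electronic energy in the gas phase.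

Finally the medium. What does a continuum around the molecule do to the number? For acetonitrile, going from the gas phase to the SMD (solvation model based on density) continuum model of acetonitrile at B3LYP-D3(BJ)/def2-SVP, in electronic energy, moves the barrier, counted from the reactant at its lowest located minimum, by 0.7 kcal/mol, which counts as about the same. For toluene, going from the gas phase to the SMD (solvation model based on density) continuum model of toluene at B3LYP-D3(BJ)/def2-SVP, in electronic energy, moves the barrier, counted from the reactant at its lowest located minimum, by 0.7 kcal/mol, which counts as about the same.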